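`C[Si](C)(C)[C:8]1=[CH:9][C@H:3](C)[C:1](=O)[O:7][CH2:6]1>>C[Si](C)(C)[C:8](/[CH:9]=[CH:3]\C)=[CH2:6].O=[C:1]=[O:7]`

`C[C@@H:3]1[CH:9]=[C:8](C(F)(F)F)[CH2:6][O:7][C:1]1=O>>C/[CH:3]=[CH:9]\[C:8](C(F)(F)F)=[CH2:6].O=[C:1]=[O:7]`

Taken from left to right as drawn, the one reaction is a retro-hetero-Diels-Alder loss of carbon dioxide from a 3,6-dihydro-2-pyranone to a diene and so is the other.

The trimethylsilyl member and the trifluoromethyl member start from the same six-membered ring, built of five carbons and one oxygen, and each ends as an open-chain diene plus one molecule of carbon dioxide. Reading round the ring on the left-hand side, C1 carries the carbonyl oxygen and is bonded to C3 and O7, C3 carries the methyl group, C9 is double-bonded to C8, and C6 is a methylene carbon joining C8 to O7. Two bonds break in each reaction: C3-C1 and C6-O7. No pair of atoms apart on the left-hand side is bonded on the right-hand side. C3-C9 rises to a double bond, C8-C6 rises to a double bond and O7-C1 rises to a double bond, while C9-C8 drops to a single bond. C1 and O7 end up in the carbon dioxide; C6, C8, C9 and C3 make up the diene. The one group changed from member to member is the group on C8: trimethylsilyl in the trimethylsilyl member, trifluoromethyl in the trifluoromethyl member. On both sides it sits directly on C8, an atom whose bonds change, and on the right-hand side that carbon stands between C6 and C9 in the diene.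

Right-hand side less left-hand side, taken between the separate, relaxed molecules of the two sides: that is either member's reaction energy; which member has the lower, that is the more negative, reaction energy is said only for differences above 1.0 kcal/mol; the reaction energies compared come from the single level B3LYP-D3(BJ)/def2-SVP, for the gas phase; the four numbers rest on the structures optimised at B3LYP-D3(BJ)/def2-SVP, on which the harmonic frequencies are computed at the same level; the conditions behind a free energy are an ideal gas at 1 atm for each molecule, and 298.15 K; two product molecules have more free motion than the one reactant had, and only the free energy counts that gain of entropy.

The trimethylsilyl member's reaction energy in electronic energy amounts to 5.0 kcal/mol, the trifluoromethyl member's to 3.4 kcal/mol; the two differ by 1.6 kcal/mol, with the trifluoromethyl member the lower.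

For the reaction energy in free energy the calculation returns -9.8 kcal/mol for the trimethylsilyl member and -11.4 kcal/mol for the trifluoromethyl member; the two differ by 1.6 kcal/mol, with the trifluoromethyl member the lower.

The trifluoromethyl member's reaction energy less the trimethylsilyl member's equals the energy of an exchange on paper, in which the trifluoromethyl member's reaction runs forwards and the trimethylsilyl member's backwards.

As the kind of energy changes, the trimethylsilyl member's reaction energy shifts by -14.8 kcal/mol, the trifluoromethyl member's by -14.8 kcal/mol; the difference is -1.6 kcal/mol both times: unchanged to the tenth.

From 247 reactions of this class 300 pairs were formed and counted: the median shift of a reaction energy is 14.4 kcal/mol in size, the median change of a difference 0.5 kcal/mol; eight in ten differences change by 1.2 kcal/mol or less; a lower member can be named in electronic energy in 215 pairs: in free energy the same member is lower in 176, the other in 1, and the call is too close in 38; that count includes this pair.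

For one more pair from the class, take the difference as it stands in electronic energy and use that value in free energy: eight pairs out of ten stay within 1.2 kcal/mol; the ranking is kept in 176 of 215 ranked pairs; single reaction energies are shifted at least twice as much, 14.4 kcal/mol against 0.5 kcal/mol in the median; agreement between the two settings is counted; the accuracy of the harmonic treatment is a separate matter.

The rule holds exactly here: the difference is the same to the tenth at both settings; the ranking is the same both times: the trifluoromethyl member lies lower in electronic energy and in free energy.

How often such an estimate holds was counted on some computed cases of the class; for further cases it may hold less often.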